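Which bonds change in this step, and what can I carry from it to a further step of its kind?

Start with the groups drawn on and beside the reacting atoms in `C[N:8]([SiH3:7])[C:6](c1ccc(Br)cc1)=[O:4]>>C/[N:8]=[C:6](\c1ccc(Br)cc1)[O:4][SiH3:7]`.

The step drawn here, read from left to right, is a 1,3-shift of a silyl group from nitrogen to oxygen.

The reactant is an amide whose nitrogen N8 bears three partners: a methyl group, the silyl group, whose silicon Si7 carries three hydrogens, and the carbonyl carbon C6. Besides N8, C6 is double-bonded to O4 and carries a benzene ring with a bromine atom para to C6. In this molecule N8 has no hydrogen, and O4 has no partner but C6.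

The product is a silyl imidate. Here O4 stands between C6 and Si7, while N8 carries the methyl group and C6 alone. Its carbon-nitrogen double bond is drawn with a set geometry, the methyl group on N8 standing trans to O4.

Si7-O4 is the new bond, and Si7-N8 is lost. N8-C6 rises to a double bond, and C6-O4 drops to a single bond. Neither molecule carries a formal charge, and both are drawn with the same atoms.

One set of geometries, optimised at B3LYP-D3(BJ)/def2-SVP, serves both levels; a reaction energy is the difference between the reactant and the product, each at its lowest located minimum; all energies are electronic energies in the gas phase.

This step's reaction energy is 4.7 kcal/mol at B3LYP-D3(BJ)/def2-SVP and 3.0 kcal/mol at B3LYP-D3(BJ)/def2-TZVP, a shift of -1.7 kcal/mol.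

Over 198 counted steps of this class, the shift has its median at -1.7 kcal/mol; -2.3 kcal/mol to -1.5 kcal/mol holds eight of ten; this step, one of those counted, lies inside that span.

With a further step of this class in hand, the estimate of the reaction energy at B3LYP-D3(BJ)/def2-TZVP is the value at B3LYP-D3(BJ)/def2-SVP less 1.7 kcal/mol, with a margin of 0.6 kcal/mol, that span's farthest reach from its median; such a margin covers the move from one level to the other and says nothing of the error left at the second.

Worked on this step, 4.7 kcal/mol less 1.7 kcal/mol makes 3.0 kcal/mol: the value at B3LYP-D3(BJ)/def2-TZVP, to the tenth.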